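Groups at the reacting atoms, read from the drawing of `C[C@@H:1]1[CH:7]=[C:9](C2CC2)[CH2:6][C:3](=O)[O:8]1>>C/[CH:1]=[CH:7]\[C:9](C1CC1)=[CH2:6].O=[C:3]=[O:8]`: C1 carries a methyl group and one hydrogen, C9 carries a cyclopropyl group, C7 has one hydrogen, C6 has two hydrogens, and C3 is the carbonyl carbon of the ester group, with O8 as its ring oxygen.

As drawn, from left to right, this step is a retro-hetero-Diels-Alder loss of carbon dioxide from a 3,6-dihydro-2-pyranone to a diene.

The reactant is a single six-membered ring, running C1, C7, C9, C6, C3, O8 and closed by the bond from O8 back to C1. Its one carbon-carbon double bond is C7-C9, with the cyclopropyl group on the C9 end. C6 stands between C9 and the carbonyl carbon C3, and C1 stands between C7 and the ring oxygen O8. C1 is the one stereocentre drawn in the molecule. No bond of the cyclopropyl ring changes.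

Two ring bonds break: C6-C3 and C1-O8. They flank the link between C3 and O8, so the ring opens into two fragments: C3 with O8 and the carbonyl oxygen, and the carbon chain C1, C7, C9, C6. In the small fragment, O8-C3 rises to a double bond, which gives carbon dioxide. In the chain, C6-C9 and C7-C1 each rise to a double bond, and C9-C7 drops to a single bond. What is new in the diene: a terminal methylene at C6, and a cis double bond at C7-C1, with the methyl group on C1 and C9 on the same side. The stereocentre at C1 is gone.

Counted from the reactant at its lowest located minimum: electronic energies, gas phase, geometries from B3LYP-D3(BJ)/def2-SVP throughout.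

This step's barrier is 38.5 kcal/mol at B3LYP-D3(BJ)/def2-SVP and 35.7 kcal/mol at B3LYP-D3(BJ)/def2-TZVP: it moves by -2.8 kcal/mol.

That move has a median of -2.9 kcal/mol in its class (476 steps computed alike) and runs from -3.5 kcal/mol to -2.3 kcal/mol in eight of ten: this step lies inside that span.

The barrier at B3LYP-D3(BJ)/def2-SVP with the class's median added came within 0.6 kcal/mol of the barrier at B3LYP-D3(BJ)/def2-TZVP in eight of ten or more of these steps: allow for as much on a next step of the class.

For this step the sum is 35.6 kcal/mol and the barrier at B3LYP-D3(BJ)/def2-TZVP 35.7 kcal/mol: 0.1 kcal/mol apart, within the allowance. B3LYP-D3(BJ)/def2-TZVP puts this step's barrier too low: on the same geometries ωB97M-V/def2-TZVP gives 44.6 kcal/mol.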